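`OC[N:3]=[O:7].C[C:1](=O)[OH:6]`

Bonds to sort out: N3-C1 forms, N3-O6 forms, C1-O6 breaks, and N3-O7 drops to a single bond. The labels sit on two molecules. In `OC[N:3]=[O:7]`, N3 has a double bond to O7 and a single bond to the carbon of the hydroxymethyl group. In `C[C:1](=O)[OH:6]`, C1 is the carbonyl carbon and O6 is the hydroxyl oxygen on it. The product is `C[C:1](=O)[N+:3](CO)([O-:7])[OH:6]`: N3 now holds C1, O6, O7 and the hydroxymethyl carbon, with a formal plus charge on N3 and a formal minus charge on O7. The hydroxyl oxygen has gone from carbon to nitrogen, and the acyl carbon has gone to nitrogen as well.

The saddle point and the minima on both sides were optimised at B3LYP-D3(BJ)/def2-SVP, and every other level here is a single point on those structures. At the saddle point, N3, C1 and O6 form a ring of three atoms, and N3-O7 lies outside that ring.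

Open questions for later me: how high is this saddle point, what does each single point make of it, and which way and how far does each one shift the number?

What follows is electronic energy at B3LYP-D3(BJ)/def2-SVP in the gas phase wherever nothing else is named, with each barrier counted from the separated molecules. For this step the calculation finds a barrier of 30.0 kcal/mol in electronic energy above the separated molecules at B3LYP-D3(BJ)/def2-SVP in the gas phase.

Now the single points on those structures. The first one gives a barrier of 40.9 kcal/mol in electronic energy above the separated molecules at M06-2X/def2-TZVP//B3LYP-D3(BJ)/def2-SVP in the gas phase. The other one comes out as a barrier of 39.6 kcal/mol in electronic energy above the separated molecules at ωB97M-V/def2-TZVP//B3LYP-D3(BJ)/def2-SVP in the gas phase.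

Next the shifts against the level of the geometry, in that order. Going from B3LYP-D3(BJ)/def2-SVP to M06-2X/def2-TZVP//B3LYP-D3(BJ)/def2-SVP, in electronic energy in the gas phase, raises the barrier, counted from the separated molecules, by 11.0 kcal/mol. For the remaining level, the entry for my notes is this: going from B3LYP-D3(BJ)/def2-SVP to ωB97M-V/def2-TZVP//B3LYP-D3(BJ)/def2-SVP, in electronic energy in the gas phase, raises the barrier, counted from the separated molecules, by 9.6 kcal/mol.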